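Start with me at the reactant end of the path, with the whole reaction on the board: `C[C:8](C)=[S+:2][O-:9].CC/[CH:6]=[CH:5]/C=O>>CC[C@H:6]1[C:8](C)(C)[S:2][O:9][C@@H:5]1C=O`.

The step drawn here, read from left to right, is a 1,3-dipolar cycloaddition of a sulfine (a thiocarbonyl oxide) to an alkene.

Take the left-hand partner. What does C8 carry? Two methyl groups and a double bond to S2. S2 bears the positive formal charge, and O9, bonded to S2, bears the negative one. Now the right-hand partner. Here C6 and C5 share a double bond; C6 bears an ethyl group and C5 an aldehyde group.

What do you find on the product side? A ring of five atoms: C6, C8, S2, O9 and C5. Trace it around and you can name the work to be done. Two new bonds form, C8-C6 and O9-C5. C8-S2 drops to a single bond, and C6-C5 drops to a single bond as well.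

So what is open? Where does the transition state lie on the path? How high is the climb? Do the bonds change together or one after the other? Those are the questions to carry with you.

Two conventions before we walk. Note that energies are given in electronic energy at B3LYP-D3(BJ)/def2-SVP in the gas phase, unless something else is named, and a barrier is counted from the complex of the two partners. Note also that the bond orders are of Wiberg's kind, in the IAO basis.

Where is the transition state, then? The transition state lies at 48% of the stretch of the path in which the bonds change, and judged by how far the bond changes have come, the transition state is early. The reacting atoms there form a ring of five atoms, and the shape is exo and s-cis.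

Now put your eye on the two pairs of atoms that are to bond, C8 with C6 and O9 with C5. 49% into the stretch of the path in which the bonds change, the electronic energy at B3LYP-D3(BJ)/def2-SVP in the gas phase stands at 20.5 kcal/mol above the complex of the two partners; C8-C6 is 2.11 Å long (bond order 0.47), O9-C5 is 2.19 Å long (0.32).

How high is the climb? The calculation gives a barrier in electronic energy above the complex of the two partners at B3LYP-D3(BJ)/def2-SVP in the gas phase that comes to 20.5 kcal/mol. Right beside it stands a barrier in electronic energy above the complex of the two partners at ωB97M-V/def2-TZVP//B3LYP-D3(BJ)/def2-SVP in the gas phase that comes to 29.1 kcal/mol.

Together, or one after the other? Along the path the bonds change in one stage. Which of the two new bonds has come further at the transition state? C8-C6 is further along than O9-C5 at the transition state. And where does each one pass its halfway mark? C8-C6 is half changed at 50% of the stretch of the path in which the bonds change, and O9-C5 is half changed at 62% of that stretch.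

Walk on now to the close of the stretch, and look at the same two pairs of atoms once more. 99% into the stretch of the path in which the bonds change, the electronic energy at B3LYP-D3(BJ)/def2-SVP in the gas phase stands at 12.9 kcal/mol below the complex of the two partners; C8-C6 is 1.61 Å long (bond order 0.94), O9-C5 is 1.59 Å long (0.88).

The point at 99% of that stretch is not the path's end: its energy stands 10.3 kcal/mol above the minimum at the product end of the path. The step as a whole comes with a -23.2 kcal/mol reaction energy in electronic energy between the minima at the two ends of the path at B3LYP-D3(BJ)/def2-SVP in the gas phase.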